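On seeing `COc1c[cH:8][nH:6]n1` and `COC1=N[NH2+:6][C-:8]=C1` side by side, the forecaster pictured a hydrogen that hops between two neighbouring ring atoms. The drawn structures carry this reading without further help. H8 sits on the ring carbon C8, next to the ring nitrogen N6, which already bears one hydrogen. In the product N6 holds two hydrogens and a formal positive charge, and C8 is left with a formal negative charge. The C8-H8 bond breaks and the N6-H8 bond forms, while the methoxy group and the rest of the ring keep their connections. H8, C8 and N6 are the only reacting atoms, so the transition state is a ring of three atoms.

From there the forecaster reasoned toward the cost. It reasoned that a hydrogen bridging two directly bonded atoms would have to pass through a sharply bent arrangement. It thought that the cyclic conjugation of the ring would be given up on the way. The forecaster judged that the methoxy group would count for little in the barrier. The forecaster assumed that the negative carbon would find support only in the positive nitrogen beside it, so that the product should lie high above the reactant. On the position of the saddle point, the forecaster inferred that such a costly product should pull the transition state toward the product side. H8 was therefore expected to be clearly detached from C8, and it was expected to stand close to its final distance from N6.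

The geometry comes before the energies. For the bond that breaks, the calculation gives a C8-H8 distance of 1.09 Å at the reactant end of the path, and for the bond that forms it gives an N6-H8 distance of 1.03 Å at the product end of the path. Between these two ends the saddle point shows lengths of 1.21 Å for N6-H8 and 1.40 Å for C8-H8 at the transition state. It is characterised by a single imaginary frequency of 1495i cm-1, and of the stretching of the two forming and breaking bonds in the imaginary mode, C8-H8 makes up 51%.

How far each bond has gone calls for a convention: bond orders are Wiberg bond orders in the IAO basis and charges are IAO charges, at B3LYP-D3(BJ)/def2-SVP. By this count the calculation gives an N6-H8 bond order of 0.49 at the transition state and a C8-H8 bond order of 0.37. As a share of the whole change, N6-H8 stands at 56% of its change in bond order, and C8-H8 stands at 61% of its change in bond order. The ring bond between the two termini appears with an N6-C8 bond order of 1.01. The charges tell where the electrons go. On the carbon the calculation finds a charge of -0.08 e on C8 at the reactant end of the path, and then a charge of -0.28 e on C8 at the transition state. The migrating hydrogen carries a charge of 0.27 e on H8.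

The energies need their convention as well: unless something else is named, an energy here is an electronic energy at ωB97M-V/def2-TZVP on geometries from B3LYP-D3(BJ)/def2-SVP in the gas phase, and a barrier is counted from the minimum at the reactant end of the path. For the climb the calculation gives a barrier of 83.9 kcal/mol in electronic energy above the minimum at the reactant end of the path at ωB97M-V/def2-TZVP//B3LYP-D3(BJ)/def2-SVP in the gas phase. For the step as a whole it gives a reaction energy of 63.5 kcal/mol in electronic energy between the minima at the two ends of the path at ωB97M-V/def2-TZVP//B3LYP-D3(BJ)/def2-SVP in the gas phase.

The guesses can now be taken one at a time. On the forming bond, the blind forecast of 1.30 Å for N6-H8 at the transition state came out 0.09 Å too long, which counts as a hit. On the breaking bond, the forecast of 1.38 Å for C8-H8 came out 0.02 Å too short, which counts as a hit. On the place of the saddle point along the path, the blind forecast that the transition state would be late does not hold: this is a central transition state. On the height of the climb, the blind forecast of 68.0 kcal/mol for the barrier in electronic energy above the minimum at the reactant end of the path at ωB97M-V/def2-TZVP//B3LYP-D3(BJ)/def2-SVP in the gas phase came out 15.9 kcal/mol too low.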